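In `C[C:5](Oc1ccccc1)=[CH2:8]` the alkene carbon C5 carries a methyl group and a phenoxy group, while its partner C8 is an unsubstituted methylene. In `[CH:6]#[N+:2][CH2-:3]` the central N2 bears a formal positive charge, C3 is a methylene end with a formal negative charge, and C6 carries one hydrogen and is joined to N2 by a triple bond. The reacting ends of this three-atom unit are C3 and C6, and those of the alkene are C5 and C8. Two pairings are possible.

Path 2 is drawn as `[CH:6]#[N+:2][CH2-:3].C[C:5](Oc1ccccc1)=[CH2:8]>>C[C@:5]1(Oc2ccccc2)[CH:6]=[N:2][CH2:3][CH2:8]1`. It forms C6-C5 and C3-C8 and gives `C[C@:5]1(Oc2ccccc2)[CH:6]=[N:2][CH2:3][CH2:8]1`, in which C5 stands next to C6, the ring carbon doubly bonded to N2. Path 1 is drawn as `[CH:6]#[N+:2][CH2-:3].C[C:5](Oc1ccccc1)=[CH2:8]>>C[C@@:5]1(Oc2ccccc2)[CH2:3][N:2]=[CH:6][CH2:8]1`. It forms C6-C8 and C3-C5 and gives `C[C@:5]1(Oc2ccccc2)[CH2:8][CH:6]=[N:2][CH2:3]1`, in which C5 stands between the two methylene carbons C3 and C8. On both paths C5-C8 drops to a single bond, C5 keeps its methyl and phenoxy groups, and N2 ends up with no formal charge. Both products hold a five-membered ring.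

From the structures alone the forecaster reasoned that the phenoxy oxygen would push electron density onto C8. It reasoned that C8 should then be the nucleophilic end of the alkene and that C5 should carry a partial positive charge. The forecaster judged that C3 would be the nucleophilic end of the other partner and that C6 would be the electrophilic end, but this premise is probably mistaken, as the nucleophilic end of such a nitrile ylide is usually the nitrile carbon, here C6. Working from that premise, the forecaster thought that the filled orbital of the alkene should interact chiefly with the empty orbital of its partner and that this would pair C8 with C6 and C5 with C3. Electrostatics were expected to point the same way. The forecaster argued that path 2 would invert both matches. The forecaster expected that path 1 would have the lower barrier.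

Unless something else is named, barriers are counted from the separated molecules and given in electronic energy, in the gas phase, at ωB97M-V/def2-TZVP//B3LYP-D3(BJ)/def2-SVP. The blind forecast that path 1 would have the lower barrier does not hold: the barrier in electronic energy above the separated molecules at ωB97M-V/def2-TZVP//B3LYP-D3(BJ)/def2-SVP in the gas phase on path 2, 11.9 kcal/mol, and that on path 1, 12.4 kcal/mol, are about the same.

Bond orders are Wiberg bond orders in the IAO basis, at B3LYP-D3(BJ)/def2-SVP. How far have the new bonds come at each saddle point? C6-C5 stands at 24% of its change in bond order at the transition state of path 2, and C3-C8 stands at 29% of its change in bond order. C3-C8 and C6-C5 are about equally far along at the transition state of path 2. The other pairing comes next. C6-C8 stands at 27% of its change in bond order at the transition state of path 1, and C3-C5 stands at 26% of its change in bond order. At the transition state of path 1, C6-C8 and C3-C5 are about equally far along.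

Set side by side, the mean share of their change in bond order that the two forming bonds have made at the transition state of path 2, 26%, and that at the transition state of path 1, 26%, are about the same. The transition state is early in both paths. The balance between the two forming bonds is a separate question: the synchronicity at the transition state of path 1, 0.97, is larger than that at the transition state of path 2, 0.91.

What separates the two saddle points in energy? In the calculation, the barrier in electronic energy above the separated molecules at ωB97M-V/def2-TZVP//B3LYP-D3(BJ)/def2-SVP in the gas phase of path 1 and that of path 2 lie 0.5 kcal/mol apart, which counts as about the same. Path 2 and path 1 lie too close to name a winner. The two products can be placed beside each other as well: the reaction energy in electronic energy between the separate, relaxed molecules of the two sides at ωB97M-V/def2-TZVP//B3LYP-D3(BJ)/def2-SVP in the gas phase on path 2, -71.7 kcal/mol, and that on path 1, -72.6 kcal/mol, are about the same. The two saddle points also carry a second pair of barriers: the barrier in electronic energy above the separated molecules at B3LYP-D3(BJ)/def2-SVP in the gas phase on path 2, 8.6 kcal/mol, and that on path 1, 8.9 kcal/mol, are about the same.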